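Before trusting a number for this rearrangement, it pays to ask what the drawings alone establish. The reactant is `C[O:8][CH2:4][C@H:7](C)[N:2](C)N` and the product is `C[O:8][C@H:7](C)[CH2:4][N:2](C)N`. In the reactant, O8 of the methoxy group sits on the methylene carbon C4, and N2 sits on the neighbouring stereocentre C7. In the product the two heteroatoms have changed places. C4-N2 forms and C7-O8 forms. C4-O8 breaks and C7-N2 breaks. The four reacting atoms make up a ring of four atoms at the transition state. Which other reactions change the same four bonds, and what is known about them?

What makes these reactions one class: C4-N2 and C7-O8 form, and C4-O8 and C7-N2 break; one reactant molecule; the RGD1 data set, computed anew at B3LYP-D3(BJ)/def2-SVP. Nothing else is shared by rule. The numbers of the class are counted over the 52 reactions of this class from the RGD1 data set that we have computed anew, each with a path of our own that joins its two ends.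

What has to be settled before an energy can be quoted at all? The convention: unless something else is named, an energy here is an electronic energy at ωB97M-V/def2-TZVP on geometries from B3LYP-D3(BJ)/def2-SVP in the gas phase, and a barrier is counted from the minimum at the reactant end of the path. How high do the barriers of this set lie? The collection has a median barrier of the class of 80.5 kcal/mol in electronic energy above the minimum at the reactant end of the path. That is a median; it is a number of the set and says nothing yet of the present rearrangement. How does the bottom end of the spread look? There the count gives a 10th-percentile barrier of the class of 74.3 kcal/mol.

What does the card say for the present case when this case is kept out of the count? Here the class card's estimate of 80.3 kcal/mol for the barrier in electronic energy above the minimum at the reactant end of the path at ωB97M-V/def2-TZVP//B3LYP-D3(BJ)/def2-SVP in the gas phase, made without this reaction, came out 0.5 kcal/mol too low. How good is such an estimate across the set? The test yields a mean absolute error of 4.8 kcal/mol for the card's own estimate of the barrier in electronic energy (the median of the other members), each member left out in turn.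

What is the reaction's own result? The path through the saddle point has a barrier of 80.8 kcal/mol in electronic energy above the minimum at the reactant end of the path at ωB97M-V/def2-TZVP//B3LYP-D3(BJ)/def2-SVP in the gas phase. And what separates the two ends? The two minima are joined by a reaction energy of -0.8 kcal/mol in electronic energy between the minima at the two ends of the path at ωB97M-V/def2-TZVP//B3LYP-D3(BJ)/def2-SVP in the gas phase.

Can the geometry of the saddle point be estimated in the same way? The collection offers a median C4-N2 length of 1.69 Å at the transition states of the class and a median C4-O8 length of 2.32 Å. Toward the edges of the spread stand a 90th-percentile C7-O8 length of 2.43 Å and a 10th-percentile C7-N2 length of 1.59 Å. For the nitrogen bond that forms, the class card's estimate of 1.69 Å for C4-N2 at the transition state, made without this reaction, came out 0.08 Å too long. For the oxygen bond that forms, the class card's estimate of 2.27 Å for C7-O8 at the transition state, made without this reaction, came out 0.07 Å too short. For the oxygen bond that breaks, the class card's estimate of 2.32 Å for C4-O8 at the transition state, made without this reaction, came out 0.03 Å too long. For the nitrogen bond that breaks, the class card's estimate of 1.68 Å for C7-N2 at the transition state, made without this reaction, came out 0.02 Å too long. The optimised saddle point itself has C4-N2 at 1.61 Å and C7-O8 at 2.34 Å and C4-O8 at 2.29 Å and C7-N2 at 1.66 Å at the transition state. How do the two distances to oxygen compare? In that structure C7-O8 at the transition state, 2.34 Å, is longer than C4-O8, 2.29 Å.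

A length alone does not tell how far a bond has changed, and a further measure is needed: the bond orders are of Wiberg's kind, in the IAO basis, at B3LYP-D3(BJ)/def2-SVP. Where does the saddle point lie along the path? By this measure the saddle point is central. Which of the two forming bonds has come further? The bond orders say that at the transition state, C4-N2 is further along than C7-O8. And which of the two breaking bonds? On the same count, C4-O8 is further along than C7-N2 at the transition state.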